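The forecaster in this case worked from the drawn structures, the bonds that change, the level, the medium and the question asked; it saw no number from the calculation, neither a length nor an energy. The step as drawn is `C[B:5](C)[CH2:7]/[CH:8]=[CH:4]\C1CC1>>C[B:5](C)[C@H:4](C1CC1)[CH:8]=[CH2:7]`. As drawn, from left to right, this step is a 1,3-borotropic shift of an allylboron compound.

On the left, B5 carries two methyl groups and is bonded to C7, a methylene end. C7 is joined to C8, and C8 is double-bonded to C4, which bears a cyclopropyl ring. On the right, B5 is bonded to C4, which still bears the ring, and C8 and C7 make up a terminal vinyl group. B5-C4 forms and B5-C7 breaks. C7-C8 rises to a double bond, and C8-C4 drops to a single bond. Three things stay open from the drawing alone: the height of the barrier, the lengths of the two boron-carbon bonds at the transition state, and the look of that transition state.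

The forecaster pictured a cyclic transition state with boron bridging both end carbons of the allyl unit. It reasoned that the empty p orbital on boron would stay aligned with the allyl pi system. The forecaster expected the two sides of the reaction to lie close in energy, with the product at most mildly favoured. It concluded that the transition state would be central, with boron nearly equidistant from C4 and C7. The forecaster assumed that each partial bond would be stretched well beyond an ordinary boron-carbon single bond. It judged that B5-C4 would be slightly longer than B5-C7, with C4 the more substituted end. It reasoned that the cyclopropyl ring would lower the barrier slightly by stabilizing the receiving end. The forecaster concluded with a definite barrier and a definite length for each bond.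

Two anchors frame the path in the calculation: B5-C7 measuring 1.59 Å at the reactant end of the path, and B5-C4 measuring 1.60 Å at the product end of the path. Between these anchors, the optimised structure shows B5-C4 measuring 1.80 Å at the transition state. The forecast of 2.25 Å for B5-C4 came out 0.45 Å too long. The bond being given up shows B5-C7 measuring 1.88 Å. The forecast of 2.18 Å for B5-C7 came out 0.30 Å too long. B5-C7 at the transition state, 1.88 Å, is longer than B5-C4, 1.80 Å. The forecast that B5-C4 would be the longer of the two does not hold.

Charges are IAO charges and bond orders are Wiberg bond orders in the IAO basis, at B3LYP-D3(BJ)/def2-SVP. With that convention, the same structure carries a B5-C4 bond order of 0.61 at the transition state and a B5-C7 bond order of 0.54. Within the carbon chain it has a C7-C8 bond order of 1.32 and a C8-C4 bond order of 1.21. Set against the two ends of the path, B5-C4 has made 63% of its change in bond order, and B5-C7 has made 45% of its change in bond order. The two forming and breaking bonds have made 54% of their change in bond order on average, and the structure has a synchronicity of 0.84 at the transition state. The blind forecast that the transition state would be central holds: this is a central transition state. At the transition state, B5-C4 is further along than B5-C7. Along the path the bonds change in one stage.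

Next come the charges, each atom at the two points of the path. Boron carries 0.35 e on B5 at the reactant end of the path and 0.18 e on B5 at the transition state. The carbon that boron leaves has -0.38 e on C7 at the reactant end of the path and -0.30 e on C7 at the transition state. The carbon that receives it has -0.14 e on C4 at the reactant end of the path and -0.17 e on C4 at the transition state.

The energy of the step remains to be set down. Unless something else is named, an energy here is an electronic energy at ωB97M-V/def2-TZVP on geometries from B3LYP-D3(BJ)/def2-SVP in the gas phase, and a barrier is counted from the reactant at its lowest located minimum. The overall balance of the step is a 3.2 kcal/mol reaction energy in electronic energy between the separate, relaxed molecules of the two sides at ωB97M-V/def2-TZVP//B3LYP-D3(BJ)/def2-SVP in the gas phase. At this level, the product lies higher relative to the reactant than the forecaster expected. The climb to the saddle point comes out as a barrier in electronic energy above the reactant at its lowest located minimum at ωB97M-V/def2-TZVP//B3LYP-D3(BJ)/def2-SVP in the gas phase that comes to 15.8 kcal/mol. The blind forecast of 14.0 kcal/mol for the barrier in electronic energy above the reactant at its lowest located minimum at ωB97M-V/def2-TZVP//B3LYP-D3(BJ)/def2-SVP in the gas phase came out 1.8 kcal/mol too low, which counts as a hit.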